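In the step `C/[CH:7]=[CH:6]/c1cccc(Cl)c1.C[C:9](=[O:5])[O:3][OH:1]>>C[C@H:7]1[C@H:6](c2cccc(Cl)c2)[O:1]1.C[C:9]([OH:5])=[O:3]`, the bonds to be made are C7-O1, C6-O1 and H1-O5, and the bonds to be broken are O1-H1 and O1-O3. The step drawn here, read from left to right, is an epoxidation of an alkene by a peracid (the Prilezhaev reaction). The double bond of the alkene joins C7, which carries the methyl group, to C6, which carries the benzene ring. That ring bears a chlorine atom meta to the alkene chain. In the peracid, O1 is bonded to O3 and to H1, while O3 and O5 both sit on C9, with O5 as the carbonyl oxygen. As drawn, O1 ends up bonded to C7 and to C6, and H1 ends up on O5. The drawing also demands changes in the bonds that stay: C7-C6 drops to a single bond, C9-O5 drops to a single bond, and O3-C9 rises to a double bond. One atom, O1, thus loses both of its bonds and gains two new ones. The product `C[C@@H]1O[C@H]1c1cccc(Cl)c1` holds a three-membered ring, and the other product is `CC(=O)O`.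

The setting, unless another is named: electronic energy, B3LYP-D3(BJ)/def2-SVP, the gas phase, with a barrier measured from the complex of the two partners. Bond orders are Wiberg bond orders in the IAO basis. Look at O1 and its distances to C7, C6 and O3, and at H1 between O1 and O5. 26% of the way along the stretch of the path in which the bonds change, the electronic energy at B3LYP-D3(BJ)/def2-SVP in the gas phase lies 16.9 kcal/mol above the complex of the two partners; C7-O1 measures 2.03 Å (bond order 0.27), C6-O1 measures 2.33 Å (0.17), H1-O5 measures 1.66 Å (0.14), O1-H1 measures 1.00 Å (0.73), O1-O3 measures 1.76 Å (0.61).

Where does the transition state lie? The transition state is reached at 33% of the stretch of the path in which the bonds change. The calculation arrives at a barrier that comes to 17.5 kcal/mol in electronic energy above the complex of the two partners at B3LYP-D3(BJ)/def2-SVP in the gas phase. Beside it stands a barrier that comes to 27.8 kcal/mol in electronic energy above the complex of the two partners at ωB97M-V/def2-TZVP//B3LYP-D3(BJ)/def2-SVP in the gas phase. How far have the changing bonds moved at that saddle point? At the transition state the several forming and breaking bonds stand, on average, at 26% of their change in bond order; under 40% counts as early and over 60% as late, so it is early; the per cent of the stretch measures something else, the place on the way.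

Do the bonds change together or one after the other? Along the path C7-O1 changes before C6-O1, and along the path O1-H1 lags behind O1-O3. C7-O1 is half changed at 40% of the stretch of the path in which the bonds change, and C6-O1 is half changed at 72% of that stretch. What of H1, which has to pass from O1 to O5? Along the path H1-O5 and O1-H1 change together. The path has a single stage.

The bonds to look at next are C6-O1, which closes the ring, and the pair O1-H1 and H1-O5. 77% of the way along the stretch of the path in which the bonds change, the electronic energy at B3LYP-D3(BJ)/def2-SVP in the gas phase lies 2.4 kcal/mol below the complex of the two partners; C7-O1 measures 1.46 Å (bond order 0.87), C6-O1 measures 1.92 Å (0.52), H1-O5 measures 1.40 Å (0.34), O1-H1 measures 1.16 Å (0.51), O1-O3 measures 2.24 Å (0.09). From the point at 77% of that stretch the energy has 51.5 kcal/mol yet to fall to the minimum at the product end of the path. The calculation gives a reaction energy that comes to -53.9 kcal/mol in electronic energy between the minima at the two ends of the path at B3LYP-D3(BJ)/def2-SVP in the gas phase.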